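How high is the barrier when this ring leaves its chair? Begin with the drawing: `C1[N:7](CCN(C1)c1ccccc1OC)[C@@H:6]1[CH2:2][CH2:8][C@H:4]([CH2:3][CH2:1]1)[N:5]1C(=O)CCC1=O`. Find the six-membered carbon ring C6-C1-C3-C4-C8-C2, the part that moves. The step is a cyclohexane ring passing out of its chair. Two nitrogens hang from opposite positions of that ring: N7 on C6 belongs to a piperazine ring, whose far nitrogen carries a methoxyphenyl group, and N5 on C4 sits in a five-membered imide ring with two carbonyl groups. OrbMol v2 (a neural network potential) provided geometries and energies. Now read how those groups stand. N7 on C6 is equatorial and N5 on C4 is equatorial in the starting chair. A chair lies at the start and a twist-boat at the end.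

The forecaster took the bare ring as the baseline, with both large groups equatorial and the start as relaxed as this molecule gets. Leaving the chair meant forcing four ring atoms toward a plane through a crest like a half-chair, and the eclipsed ring bonds there set the main cost, while some eclipsing and flagpole-like crowding were thought to remain in the twist-boat. The forecaster mistakenly thought that N7 and N5, lying across the ring from each other, could both stay outward in pseudo-equatorial positions, with neither forced axial; in a twist-boat, one of such a trans pair turns pseudo-axial unless both sit isoclinal. The piperazine was judged a passive spectator, free to rotate, and its methoxyphenyl group too far off to matter. The flat imide on N5 seemed more demanding, for its carbonyl oxygens lay near the hydrogen on C4 and the neighbouring ring hydrogens, which might add a little strain at the crest. It could turn to ease this, though, and weak contacts with ring hydrogens might repay part of the cost. The forecast therefore put the barrier slightly above the bare ring's value and the end point near the bare ring's.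

Now the calculation answers. Counting starts at the starting form, with gas-phase electronic energy. Leaving the chair, the ring makes a climb of 10.9 kcal/mol to the saddle point. One starting conformer lies behind the barrier. The guess for the barrier, 11.0 kcal/mol, ended up 0.1 kcal/mol too high. The end lies 7.8 kcal/mol above the start. The forecast of 6.2 kcal/mol for the end minus the start turned out 1.6 kcal/mol too low. From the twist-boat, the ring pays 3.1 kcal/mol for the reverse step. The potential imitates ωB97M-V/def2-TZVPD. The total pucker of the ring goes from 0.59 Å in the chair to 0.60 Å in the transition structure and to 0.75 Å in the twist-boat. Other ways out of this chair, and the other chair, were not computed.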